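`C[CH:9](C)[C:3](=O)/[C:2](N)=[CH:5]/N`

Four carbons make up the ring of reacting atoms at the saddle point: C9, C3, C2 and C5. The starting material is `C[CH:9](C)[C:3](=O)/[C:2](N)=[CH:5]/N`. Here C9 is the central carbon of the isopropyl group and is bonded to the carbonyl carbon C3. C3 is joined to C2, which carries an amino group, and C2 is double-bonded to C5, which carries the other amino group. The product is `C[CH:9](C)[CH:5](N)[C:2](N)=[C:3]=O`. The isopropyl group has moved across: C9-C3 breaks and C9-C5 forms. C2-C5 drops to a single bond, and C3-C2 rises to a double bond, so C3 ends up doubly bonded both to C2 and to its oxygen.

The saddle point and the minima on either side of it were optimised at B3LYP-D3(BJ)/def2-SVP; the other levels are energies taken on those same structures. A synthetic chemist reading such a result has plain questions. How high is the barrier for this shift of an alkyl group? By how much does the number differ when another level is used? What does the product cost against the starting material?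

A word on conventions comes before any energy: unless something else is named, an energy here is an electronic energy at B3LYP-D3(BJ)/def2-SVP in the gas phase, and a barrier is counted from the minimum at the reactant end of the path.

The shifts come ahead of the barriers. For the first of the other levels, going from B3LYP-D3(BJ)/def2-SVP to M06-2X/def2-TZVP//B3LYP-D3(BJ)/def2-SVP, in electronic energy in the gas phase, raises the barrier, counted from the minimum at the reactant end of the path, by 4.2 kcal/mol. For the second, going from B3LYP-D3(BJ)/def2-SVP to ωB97M-V/def2-TZVP//B3LYP-D3(BJ)/def2-SVP, in electronic energy in the gas phase, raises the barrier, counted from the minimum at the reactant end of the path, by 3.9 kcal/mol.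

Now the barriers themselves, in the same order of levels: keeping the structures of the saddle point and of the minima on both sides as B3LYP-D3(BJ)/def2-SVP gave them, the barrier in electronic energy above the minimum at the reactant end of the path in the gas phase is 76.9 kcal/mol at B3LYP-D3(BJ)/def2-SVP, 81.1 kcal/mol at M06-2X/def2-TZVP and 80.9 kcal/mol at ωB97M-V/def2-TZVP.

That leaves the energy of the product against the starting material. At the geometry's own level the calculation finds a reaction energy in electronic energy between the minima at the two ends of the path at B3LYP-D3(BJ)/def2-SVP in the gas phase that comes to 28.7 kcal/mol. Next comes a reaction energy in electronic energy between the minima at the two ends of the path at M06-2X/def2-TZVP//B3LYP-D3(BJ)/def2-SVP in the gas phase that comes to 26.1 kcal/mol. The third level returns a reaction energy in electronic energy between the minima at the two ends of the path at ωB97M-V/def2-TZVP//B3LYP-D3(BJ)/def2-SVP in the gas phase that comes to 26.1 kcal/mol.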